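In `CC(C)[N@H+:1]([O-:6])[CH3:8]>>CC(C)[NH:1][O:6][CH3:8]`, the nitrogen N1 carries an isopropyl group, a methyl group and one hydrogen, and next to it stands the oxygen O6. The steps classed with this one are steps that start from one molecule, taken from a public data set and computed anew; they share one pattern of bonds with it: a carbon-oxygen bond forms and a carbon-nitrogen bond breaks. For the class it counts which bonds change and which of them share an atom, nothing else in the molecule; no member has more than 10 non-hydrogen atoms.

The reactant is an amine oxide with six non-hydrogen atoms. N1 bears a formal positive charge and O6 a formal negative charge, so the molecule is neutral overall. N1 has four different groups on it, and the drawing marks its handedness. O6 is bonded to N1 and to nothing else. C8 is the carbon of the methyl group, with three hydrogens, and N1 is its one bonding partner in the reactant. The isopropyl group joins N1 through its central carbon, which bears one hydrogen and two methyl groups.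

One molecule is at work here, with no partner. C8-N1 breaks and C8-O6 forms, and the methyl group passes from the nitrogen to the oxygen attached to that same nitrogen. The product is the methyl ether of a hydroxylamine: O6 now bears C8 as well as N1, N1 has three groups in place of four, and both formal charges are gone.

Counted from the minimum at the reactant end of the path: electronic energies, gas phase, geometries from B3LYP-D3(BJ)/def2-SVP throughout. Between B3LYP-D3(BJ)/def2-SVP and ωB97M-V/def2-TZVP this step's barrier moves by +1.5 kcal/mol: from 61.2 kcal/mol to 62.7 kcal/mol. The class's own record, 145 steps computed alike: a median move of +0.6 kcal/mol, eight of ten from -2.4 kcal/mol to +2.8 kcal/mol: this step lies inside that span. Here the allowance outweighs the class's median move, +0.6 kcal/mol; what carries over to a next step computed alike is the barrier at B3LYP-D3(BJ)/def2-SVP plus the class's median, with an allowance of 3.0 kcal/mol, as an estimate of the barrier at ωB97M-V/def2-TZVP: it held in eight of ten or more of these steps. With nothing added this step's barriers at B3LYP-D3(BJ)/def2-SVP and at ωB97M-V/def2-TZVP lie 1.5 kcal/mol apart; the class's median added gives a sum of 61.8 kcal/mol, 0.9 kcal/mol away: within the allowance. This step belongs to the 145 steps counted.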